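A: Here is the structure. `c12c(cccc2)cccc1S(=O)(=O)[NH:1][C@@H:2]1[CH2:3][CH2:6][CH2:4][CH2:8][C@@H:7]1[NH:5]c1nc(c2ccccc2n1)N`

B: I'll start at the naphthalene end. The naphthalene carries a sulfonyl group, and the sulfur of that group holds N1, which sits on C2 of a saturated carbon ring.

A: C2 is bonded to C7, which carries N5. From N5 the chain leads out to a quinazoline ring system bearing an amino group. Behind both geometries and energies stands a neural network potential, OrbMol v2. The moving part is the ring path C7-C8-C4-C6-C3-C2. Its substituted carbons are neighbours, while C8, C4, C6 and C3 carry only hydrogens.

B: No bond forms or breaks: this is a cyclohexane ring moving out of its chair. How do N5 and N1 stand on the ring?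

A: N5 on C7 is axial and N1 on C2 is equatorial in the starting chair.

B: Is this chair the lower one?

A: Whether this chair is the lower of the two was not computed.

B: Which shapes does this step connect?

A: From the chair the ring passes to a twist-boat. The potential stands in for ωB97M-V in def2-TZVPD.

B: How does the ring's pucker change along the path?

A: The ring's puckering amplitude goes from 0.59 Å in the chair to 0.61 Å at the top of the barrier and to 0.79 Å in the twist-boat.

B: And how tall is the barrier?

A: The zero is the starting form, in gas-phase electronic energy. The path crosses a saddle point 9.9 kcal/mol above the start. The barrier is that of a single initial conformer.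

B: Where does the path end?

A: Counted from the start, the final form is 5.5 kcal/mol higher. From the twist-boat, the ring faces 4.4 kcal/mol for the reverse step. The inverted chair lies beyond this step and was left out.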